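`CC(C)[CH:6]=[C:3]=O.COC(C)=[C:5]=[O:1]`

The bonds to be made and broken stand between the labelled atoms C3, C5, C6 and O1 of the reaction `CC(C)[CH:6]=[C:3]=O.COC(C)=[C:5]=[O:1]>>CO/C(C)=[C:5]1\[C@H:6](C(C)C)[C:3](=O)[O:1]1`. The step drawn here, read from left to right, is a [2+2] cycloaddition of two ketenes to a 4-alkylidene beta-lactone (the diketene type). One reactant, `CC(C)[CH:6]=[C:3]=O`, is isopropylketene. Its C6 carries one hydrogen and the isopropyl group and is doubly bonded to C3, and C3 is doubly bonded in turn to an oxygen that bears no label. The other reactant, `COC(C)=[C:5]=[O:1]`, is a ketene with a methoxy group and a methyl group on its unlabelled end carbon. That carbon is doubly bonded to C5, and C5 is doubly bonded to O1. Two bonds form, and each joins one molecule to the other. C6-C5 is a new carbon-carbon bond, from the carbon with the isopropyl group to the carbon that carries O1. C3-O1 is a new carbon-oxygen bond, from the carbon of isopropylketene that carries its own oxygen to the oxygen of the other ketene. C6-C3 drops to a single bond, and C5-O1 drops to a single bond. The drawing marks no bond as broken: every pair of atoms bonded in the reactants is still bonded in the product. What is new in the product is a four-membered ring of C5, C6, C3 and O1. C3 now bears its oxygen as a carbonyl group outside the ring, and O1 is the ring oxygen between C3 and C5. C6 bears hydrogen and the isopropyl group and is drawn as a stereocentre, and C5 bears a double bond outside the ring to the carbon with the methoxy and methyl groups. Both barriers are electronic energies in the gas phase, counted from the separated molecules, on geometries from B3LYP-D3(BJ)/def2-SVP. Between B3LYP/def2-SVP and B3LYP-D3(BJ)/def2-SVP this step's barrier moves by -7.6 kcal/mol: from 16.5 kcal/mol to 8.9 kcal/mol. Over 266 steps of the class, computed alike, that change has a median of -6.1 kcal/mol; its middle eight tenths run from -7.6 kcal/mol to -4.8 kcal/mol: this step lies at the lower edge of that span. What to allow for on a next step of this class computed alike: 1.5 kcal/mol around the barrier at B3LYP/def2-SVP with the class's median added, as in eight of ten or more of these steps. This step's own sum, 10.4 kcal/mol, misses its barrier at B3LYP-D3(BJ)/def2-SVP by 1.5 kcal/mol: within the allowance.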